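`C[C:4](=[O:8])[SiH2:2]c1ccc(Br)cc1`

The bonds to look for are Si2-O8 and Si2-C4, one to be made and one to be broken, and you find them in this reaction: `C[C:4](=[O:8])[SiH2:2]c1ccc(Br)cc1>>C[C:4][O:8][SiH2:2]c1ccc(Br)cc1`. As drawn, from left to right, this step is a 1,2-shift of silicon from carbon to oxygen in an acylsilane. What do you have on the left? C4 is a carbonyl carbon: it carries a methyl group, a double bond to O8 and a single bond to Si2. And what does Si2 carry? You count two hydrogens and a six-membered benzene ring, with a bromine atom on the ring para to Si2. Now read across the arrow. Si2-C4 breaks, and Si2 passes from C4 to O8, where the new bond Si2-O8 forms. C4-O8 drops to a single bond. What do you get on the right? O8 links Si2 and C4 through two single bonds. C4 has two bonds as drawn, one to the methyl group and one to O8, with no hydrogen on it and no formal charge: you are looking at a carbene carbon. A solvent model enters by single points alone, on the geometries optimised in the gas phase; the barriers told here are electronic energies, all at B3LYP-D3(BJ)/def2-SVP; every barrier is taken from the reactant at its lowest located minimum. For this step a barrier of 34.8 kcal/mol in the gas phase stands beside one of 35.4 kcal/mol in a conductor-like polarizable continuum model of toluene: a change of +0.6 kcal/mol. In the class as counted, 105 steps, a median shift of +0.5 kcal/mol is found, and a span of +0.1 kcal/mol to +0.9 kcal/mol for eight of ten; this step belongs to those counted and lies within that span. As for a further step of this class, add 0.5 kcal/mol to the value in the gas phase, and the result estimates that step's barrier in the conductor-like model of toluene, the margin being 0.4 kcal/mol, the farthest that the span runs from its median; the margin tells how well the one medium's barrier can stand in for the other's, nothing on the continuum model's accuracy; the margin of this class is larger than half of its median shift (0.4 kcal/mol against 0.5 kcal/mol): in eight of ten counted steps the barrier shifts the same way, by +0.1 kcal/mol at one end and +0.9 kcal/mol at the other. This step's barrier by the rule is 34.8 kcal/mol plus 0.5 kcal/mol, which is 35.3 kcal/mol; the barrier computed in the conductor-like model of toluene is 35.4 kcal/mol; the two lie 0.1 kcal/mol apart, inside the margin; had nothing been added, 0.6 kcal/mol would lie between the two. B3LYP-D3(BJ)/def2-SVP puts this step's gas-phase barrier too high: on the same geometries ωB97M-V/def2-TZVP gives 27.1 kcal/mol.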